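Trust nothing that the drawing cannot show, and begin with the drawing: `Fc1ccc([N:6]=[N+:4]=[N-:1])cc1.C1CC1[C:7]#[CH:5]>>Fc1ccc(-[n:6]2[n:4][n:1][cH:5][c:7]2C2CC2)cc1`. On the azide side, N6 carries the fluorinated benzene ring, with the fluorine opposite N6 across that ring. N4 stands in the middle of the nitrogen chain and bears the formal positive charge; N1, at the free end, bears the formal negative charge and has no substituent at all. On the alkyne side, C7 carries the cyclopropyl group and C5 carries only its hydrogen, so the two ends of the triple bond differ. The two ends of the azide differ as well: one nitrogen is substituted, the other bare.

As drawn, from left to right, this step is a 1,3-dipolar cycloaddition of an azide to an alkyne.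

The drawn product settles which atoms meet: two bonds form, N6-C7 and N1-C5. In that product the benzene ring on N6 and the cyclopropyl group on C7 stand on neighbouring ring atoms, and the hydrogen on C5 stands next to N1. What the drawing leaves open is the energy and the geometry along the way, and for those the calculation must speak. Two conventions come with it. Energies are given in electronic energy at B3LYP-D3(BJ)/def2-SVP in the gas phase and a barrier is counted from the complex of the two partners, unless something else is named. By bond order is meant the Wiberg bond order in the IAO basis, by charge the IAO charge.

Now the atoms themselves. How far apart do N6 and C7 stand, and N1 and C5, near the start of the stretch? At 1% of the stretch of the path in which the bonds change, the electronic energy at B3LYP-D3(BJ)/def2-SVP in the gas phase is 13.6 kcal/mol above the complex of the two partners, with N6-C7 at 2.53 Å (bond order 0.06), N1-C5 at 2.47 Å (0.08).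

A sceptic wants the height of the pass itself. How high is it, and does a second level of theory give the same height? The climb comes out as a barrier of 20.1 kcal/mol at B3LYP-D3(BJ)/def2-SVP in the gas phase, in electronic energy, above the complex of the two partners. Beside it stands a barrier of 24.7 kcal/mol at ωB97M-V/def2-TZVP//B3LYP-D3(BJ)/def2-SVP in the gas phase, in electronic energy, above the complex of the two partners.

Where does the transition state lie? The transition state comes at 28% of the stretch of the path in which the bonds change. And how far have the bond changes come there? Judged by how far the bond changes have come at the transition state, 22% on average (under 40% early, over 60% late), the transition state is early; the per cent of the stretch says where it lies on the way, which is another measure. The path has a single stage.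

And towards the close of the stretch, what lengths do N6-C7 and N1-C5 reach? At 99% of the stretch of the path in which the bonds change, the electronic energy at B3LYP-D3(BJ)/def2-SVP in the gas phase is 48.4 kcal/mol below the complex of the two partners, with N6-C7 at 1.47 Å (bond order 1.14), N1-C5 at 1.38 Å (1.30).

Caution: the point at 99% of that stretch is not the path's end: its energy stands 15.6 kcal/mol above the minimum at the product end of the path. The calculation gives a -64.0 kcal/mol reaction energy at B3LYP-D3(BJ)/def2-SVP in the gas phase, in electronic energy, between the minima at the two ends of the path.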